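Which groups sit on or next to the reacting atoms of `CC(=O)[N-:2]/[N+:1](C)=[N:6]/C.CO/[CH:7]=[CH:5]/C>>CO[C@H:7]1[N:2](C(C)=O)[N:1](C)[N:6](C)[C@@H:5]1C`?

The azimine `CC(=O)[N-:2]/[N+:1](C)=[N:6]/C` carries an acetyl group on N2, a methyl group on the central nitrogen N1 and a second methyl group on N6. The alkene `CO/[CH:7]=[CH:5]/C` carries a methoxy group on C7 and a methyl group on C5, and each of these two carbons also bears one hydrogen.

The step drawn here, read from left to right, is a 1,3-dipolar cycloaddition of an azimine to an alkene.

Where do the formal charges stand as drawn? N2 bears a formal negative charge and N1 a formal positive charge. N6 is uncharged and joined to N1 by a double bond, while N2 is joined to N1 by a single bond. The carbonyl carbon of the acetyl group stands directly on N2. The alkene is uncharged, and its methoxy and methyl groups are drawn trans across the double bond.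

Which bonds change? Two bonds form: N6-C5 and N2-C7. The nitrogen with the methyl group thus joins the carbon with the methyl group, and the nitrogen with the acetyl group joins the carbon with the methoxy group. N6-N1 drops to a single bond, and C5-C7 drops to a single bond. N1-N2 is drawn as a single bond on both sides of the reaction.

What shape does the saddle point have? There the reacting atoms form a ring of five atoms, and the shape is endo. Endo and exo go by the alkene's methyl group here, and not by its ether group.

What is new in the product? `CO[C@H:7]1[N:2](C(C)=O)[N:1](C)[N:6](C)[C@@H:5]1C` is neutral and holds a new five-membered ring of three nitrogens and two carbons. C7 now bears the methoxy group, a hydrogen and N2; C5 bears the methyl group, a hydrogen and N6.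

Gas phase, electronic energies, barriers from the separated molecules; the geometries come from B3LYP-D3(BJ)/def2-SVP. Between B3LYP/def2-SVP and B3LYP-D3(BJ)/def2-SVP this step's barrier moves by -10.9 kcal/mol: from 16.4 kcal/mol to 5.5 kcal/mol. Its class, 162 steps computed alike, has a median of -10.3 kcal/mol for that change, with eight of ten from -11.6 kcal/mol to -8.5 kcal/mol: this step lies inside that span. The barrier at B3LYP/def2-SVP with the class's median added came within 1.8 kcal/mol of the barrier at B3LYP-D3(BJ)/def2-SVP in eight of ten or more of these steps: allow for as much on a next step of the class. On this step itself 16.4 kcal/mol with the median added gives 6.1 kcal/mol, 0.6 kcal/mol from the 5.5 kcal/mol at B3LYP-D3(BJ)/def2-SVP: within that allowance; with nothing added the two barriers lie 10.9 kcal/mol apart; this step is one of the 162 steps counted. On the same geometries the more reliable ωB97M-V/def2-TZVP gives this step a barrier of 14.2 kcal/mol.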